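`c1(ccc(cc1F)-c1c2c(C[CH2:7][N:4]([CH2:5]2)[C:1](=[O:6])[C@@H:3]([NH2:2])CO)[nH]n1)F`

I start with C1-N4, the bond that turns. Here is the molecule: `c1(ccc(cc1F)-c1c2c(C[CH2:7][N:4]([CH2:5]2)[C:1](=[O:6])[C@@H:3]([NH2:2])CO)[nH]n1)F`. C1 holds O6 and C3. C3 carries N2 and a hydroxymethyl arm. N4 has no hydrogen and sits in a ring with C5 and C7. That ring is fused to a pyrazole. C5 runs straight to a pyrazole carbon. C7 reaches the pyrazole through one further methylene. A difluorophenyl ring hangs on the pyrazole, far from N4. The step is a turn around the bond from carbon to nitrogen in a tertiary amide. I keep my eye on O6. In the starting form C7 stands on the side of O6, and in the final form C5 does. A neural network potential named OrbMol v2 supplied both geometries and energies.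

The forecaster read C1-N4 as an ordinary amide link, a carbonyl joined to a ring nitrogen with a pair of methylene arms, and reasoned that turning it broke the overlap of the nitrogen lone pair with the carbonyl. With nothing around the molecule to stabilise the polar planar form, the forecaster expected a barrier of the full amide sort, trimmed only a little. The branched carbon C3, with its amine and hydroxymethyl groups, seemed to crowd the planar form against whichever methylene sat beside it, which raised the ground state and took something off the barrier. Hydrogen bonding from N2 or the hydroxyl to O6 looked likely to favour a polarised carbonyl and to weaken at the saddle, which offset part of that trim. At the saddle the forecaster pictured N4 pyramidalising, its lone pair leaving conjugation, and C1-N4 stretching to an ordinary single-bond length. The rotamers differed only in which ring methylene faced C3, and C5, nearer the pyrazole carbon bearing the difluorophenyl ring, looked a little more hindered than C7 in its plain ethylene arm. The final form, with C7 facing C3, therefore seemed marginally relieved, though the distant aryl group kept that downhill step tiny.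

What does the turn cost? Gas-phase electronic energy is meant, measured from the first minimum. I read a barrier of 9.9 kcal/mol and a return barrier of 12.2 kcal/mol. The path was traced from a single initial conformer. The step ends 2.3 kcal/mol below its start. Now I score the forecast. The forecast of 16.5 kcal/mol for the barrier lay 6.6 kcal/mol too high. For the end minus the start the forecast was -0.3 kcal/mol, 2.0 kcal/mol too high. The potential was trained to match ωB97M-V with def2-TZVPD. I move on to the geometry. The dihedral angle O6-C1-N4-C7 reads 67° at the top of the barrier, against about 0° in the starting form and about 170° in the final form. The dihedral angle O6-C1-N4-C5 moves from about -150° in the starting form to -62° at the top of the barrier and to about 5° in the final form. At the top of the barrier both groups on N4 lean toward O6, one on each face of the carbonyl plane. Only one of the two paths over the top was computed. I go through the bonds one at a time. At the top of the barrier C1-N4 comes to 1.44 Å; it is 1.37 Å in the starting form and 1.37 Å in the final form. For the axis at the transition state the forecast stood at 1.45 Å, 0.01 Å too long. At the top of the barrier the total of the bond angles around N4 comes to about 340°; it is 354° in the starting form and 358° in the final form. C1-O6 is 1.22 Å in the starting form, 1.20 Å at the top of the barrier and 1.22 Å in the final form. In the starting form C1-C3 is 1.55 Å, at the top of the barrier 1.53 Å, in the final form 1.54 Å. What does the side chain do? A turn about C3-C1 comes with the motion, and the torsion angle N2-C3-C1-O6 runs from about 40° through 0° at the top of the barrier to about -15°.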